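Start with what the forecaster had in front of it: the structures, the bonds that change, the level, the medium and the question asked. It had no number of the calculation. You can take the same seat, so here is the reaction as drawn: `C(/C=C(/c1ccccn1)c1ccc(Cl)cc1)[N:7](CC)CC.C(=O)(NC)[CH2:6][Cl:4]>>c1(ncccc1)/C(=C/C[N+:7]([CH2:6]C(NC)=O)(CC)CC)c1ccc(Cl)cc1.[Cl-:4]`

What happens here is a halide displacement at carbon by a tertiary amine.

Read the drawing with me. We call the amine the substrate and the other molecule the chloroacetamide. In the substrate, N7 carries two ethyl groups and a chain with a carbon-carbon double bond, and that chain ends in a carbon bearing a chlorophenyl ring and a pyridine ring. In the chloroacetamide, C6 carries Cl4 and the amide carbonyl carbon. Which bonds change? N7-C6 forms and C6-Cl4 breaks. In the product N7 bears four carbon groups and a positive charge, and Cl4 stands apart as chloride.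

What can you reason from this alone? The forecaster reasoned that two neutral molecules give a cation and an anion here, and that separating these charges with nothing around to receive them would be costly. It reasoned that the amide carbonyl beside C6 would help, and it thought the amide hydrogen might lean toward the departing chloride. Against this, the forecaster expected the ethyl groups and the chain on N7 to cost energy at the forming bond. It thought that a contact holding the two partners together might have to be given up. On the lengths, the forecaster expected the breaking bond to be stretched well beyond its normal length. It expected the forming bond to be somewhat longer than the final bond, with those groups on N7 keeping it slightly long.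

Now to the calculation. A neural network potential named OrbMol v2 produced both energies and geometries. From here on, energies are gas-phase free energy (low modes treated after Grimme, at 298 K and 1 atm), measured from the complex of both partners, save where noted.

How high is the climb? The calculation returns a 31.7 kcal/mol barrier. The blind forecast of 25.0 kcal/mol for the barrier came out 6.7 kcal/mol too low. The barrier belongs to one starting conformer.

What does the saddle point look like? The charges and the Wiberg bond orders are those of GFN2-xTB. The geometry at C6 has N7-C6-Cl4 at 171° at the saddle point. For the two changing bonds, you read N7-C6 with a bond order of 0.38 at the saddle beside C6-Cl4 with a bond order of 0.47. And the charge? The substrate has given up charge at the saddle point, and the chloroacetamide has taken up charge at the transition state.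

Turn to the distances. For the forming bond, set an N7-C6 distance of 1.51 Å in the path's last minimum beside an N7-C6 separation of 2.02 Å at the saddle. The forecast of 2.02 Å for N7-C6 was right to the printed digit. On the other bond, the optimised structures have a C6-Cl4 distance of 1.79 Å at the path's start opposite a C6-Cl4 distance of 2.35 Å at the saddle. The forecast of 2.38 Å for C6-Cl4 proved 0.03 Å too long. The potential imitates ωB97M-V in def2-TZVPD.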